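On seeing `[H]/N=[CH:8]\[CH:1](C)/[C:7](N)=[N:3]\N` beside `[H]/N=[CH:8]\[N:3](N)/[C:7](N)=[CH:1]/C`, the forecaster thought of a group wandering across a three-atom fragment. As drawn, C8 carries a terminal imine nitrogen and sits on the saturated carbon C1, which also bears a methyl group. C1 is joined to C7, and C7 is joined to N3. In the product C8 stands on N3. The bond C8-C1 breaks, the bond N3-C8 forms, C7-C1 rises to a double bond and N3-C7 drops to a single bond. The reacting atoms C1, C7, N3 and C8 make up a ring of four atoms at the transition state.

The forecaster reasoned that a shift through so small a ring would be costly in a skeleton built of carbon alone. It reasoned further that the lone pairs on the imine nitrogen of the migrating group and on N3 could take part, so that the barrier should stay within reach. The forecaster judged the two ends of the path to be close in energy, and it concluded that the transition state should therefore lie midway. Both changing bonds were expected to be stretched to a like degree. The forecaster thought that the new bond to nitrogen would be the shorter of the two, since it pictured nitrogen as the smaller atom and the bond formation as somewhat more advanced.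

The geometry comes first. The bond that must give way starts out with C8-C1 at 1.52 Å at the reactant end of the path. The optimised saddle point, which has a single imaginary frequency of 427i cm-1, shows C8-C1 at 2.27 Å at the transition state. The forecast of 2.05 Å for C8-C1 was 0.22 Å too short. The other contact of the migrating carbon is found with N3-C8 at 2.13 Å. For this distance, the forecast of 1.95 Å for N3-C8 was 0.18 Å too short. Once the shift is complete, the calculation has N3-C8 at 1.40 Å at the product end of the path.

How far have the bonds come at that point? A word on the measures is needed: bond orders are Wiberg bond orders in the IAO basis and charges are IAO charges, at B3LYP-D3(BJ)/def2-SVP. The migrating carbon is tied to its two neighbours by a bond order of 0.24 for C8-C1 at the transition state and a bond order of 0.25 for N3-C8. Within the three-atom fragment, the analysis yields a bond order of 1.22 for C7-C1 and a bond order of 1.18 for N3-C7. Expressed as progress, C8-C1 stands at 77% of its change in bond order, whereas N3-C8 stands at 22% of its change in bond order. By this measure the forecaster's guess that bond formation would be somewhat more advanced does not hold: the breaking bond is ahead. The two forming and breaking bonds have made 49% of their change in bond order on average. As to where the saddle point lies on the path, the blind forecast that the transition state would be central holds: the transition state is central.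

The energies remain. By convention, unless something else is named, an energy here is an electronic energy at ωB97M-V/def2-TZVP on geometries from B3LYP-D3(BJ)/def2-SVP in the gas phase, and a barrier is counted from the minimum at the reactant end of the path. Between the end points the calculation finds a reaction energy in electronic energy between the minima at the two ends of the path at ωB97M-V/def2-TZVP//B3LYP-D3(BJ)/def2-SVP in the gas phase that comes to 8.6 kcal/mol. At this level the two ends lie further apart in energy than the forecaster judged, with the product end the higher. The climb to the four-membered saddle point comes out as a 74.4 kcal/mol barrier in electronic energy above the minimum at the reactant end of the path at ωB97M-V/def2-TZVP//B3LYP-D3(BJ)/def2-SVP in the gas phase. On that height, the blind forecast of 36.0 kcal/mol for the barrier in electronic energy above the minimum at the reactant end of the path at ωB97M-V/def2-TZVP//B3LYP-D3(BJ)/def2-SVP in the gas phase was 38.4 kcal/mol too low.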